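`O=C(C(F)(F)F)/[CH:8]=[S+:5]/[O-:3].CCCC[C:9]#[CH:6]`

The bonds to look at are C8-C9 and O3-C6, and you can read them off the reaction as drawn: `O=C(C(F)(F)F)/[CH:8]=[S+:5]/[O-:3].CCCC[C:9]#[CH:6]>>CCCC[C:9]1=[CH:6][O:3][S:5][C@H:8]1C(=O)C(F)(F)F`. Both of them form. And what has to be broken? As drawn, C8-S5 drops to a single bond, and C9-C6, a triple bond on the left, stands as a double bond on the right. The product holds a ring of five atoms: C9, C6, O3, S5 and C8. As drawn, from left to right, this step is a 1,3-dipolar cycloaddition of a sulfine (a thiocarbonyl oxide) to an alkyne. This sulfine has two forms, and this step starts from the one with the larger group on carbon across from the oxygen; its barrier and reaction energy count from that form alone.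

You have the saddle point, where the reacting atoms form a ring of five atoms, and the minima on both sides as optimised at B3LYP-D3(BJ)/def2-SVP; every other level you meet here is a single point on those geometries. What are your questions, then? How high is the barrier at each level, and how far does the number differ from one level to the next? The setting, unless another is named: electronic energy, B3LYP-D3(BJ)/def2-SVP, the gas phase, with a barrier measured from the separated molecules.

Which shift comes with which level? Start with the level that keeps the basis set and the name of the functional. In the calculation, in electronic energy in the gas phase, the change from B3LYP-D3(BJ)/def2-SVP to B3LYP/def2-SVP//B3LYP-D3(BJ)/def2-SVP raises the barrier, counted from the separated molecules, by 8.3 kcal/mol. Now keep the functional of the geometry's level and change the basis set. The calculation finds that in electronic energy in the gas phase, the change from B3LYP-D3(BJ)/def2-SVP to B3LYP-D3(BJ)/6-31G(d)//B3LYP-D3(BJ)/def2-SVP moves the barrier, counted from the separated molecules, by 0.5 kcal/mol: the two values count as about the same. Next, change the functional on the same basis set. By the computed energies, in electronic energy in the gas phase, the change from B3LYP-D3(BJ)/def2-SVP to PBE0-D3(BJ)/def2-SVP//B3LYP-D3(BJ)/def2-SVP moves the barrier, counted from the separated molecules, by 0.0 kcal/mol: the two values count as about the same. Last comes the level that changes functional and basis set at once. Here too, by the computed energies, in electronic energy in the gas phase, the change from B3LYP-D3(BJ)/def2-SVP to M06-2X/def2-TZVP//B3LYP-D3(BJ)/def2-SVP raises the barrier, counted from the separated molecules, by 11.8 kcal/mol.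

So where do these shifts start, and where do they land? Take the barriers in the same order of levels. At the start of the list, the computed step has a barrier that comes to 10.7 kcal/mol in electronic energy above the separated molecules at B3LYP-D3(BJ)/def2-SVP in the gas phase. With the first change you get a barrier that comes to 19.0 kcal/mol in electronic energy above the separated molecules at B3LYP/def2-SVP//B3LYP-D3(BJ)/def2-SVP in the gas phase. The change of basis set leaves you with a barrier that comes to 10.2 kcal/mol in electronic energy above the separated molecules at B3LYP-D3(BJ)/6-31G(d)//B3LYP-D3(BJ)/def2-SVP in the gas phase. The change of functional brings a barrier that comes to 10.7 kcal/mol in electronic energy above the separated molecules at PBE0-D3(BJ)/def2-SVP//B3LYP-D3(BJ)/def2-SVP in the gas phase. The final change gives you a barrier that comes to 22.5 kcal/mol in electronic energy above the separated molecules at M06-2X/def2-TZVP//B3LYP-D3(BJ)/def2-SVP in the gas phase.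

Now the other end of the path: what does the step yield once the ring is closed? The calculation arrives at a -63.3 kcal/mol reaction energy in electronic energy between the separate, relaxed molecules of the two sides at B3LYP-D3(BJ)/def2-SVP in the gas phase. Next in the list stands a -54.5 kcal/mol reaction energy in electronic energy between the separate, relaxed molecules of the two sides at B3LYP/def2-SVP//B3LYP-D3(BJ)/def2-SVP in the gas phase. Then you read a -61.9 kcal/mol reaction energy in electronic energy between the separate, relaxed molecules of the two sides at B3LYP-D3(BJ)/6-31G(d)//B3LYP-D3(BJ)/def2-SVP in the gas phase. After that comes a -70.8 kcal/mol reaction energy in electronic energy between the separate, relaxed molecules of the two sides at PBE0-D3(BJ)/def2-SVP//B3LYP-D3(BJ)/def2-SVP in the gas phase. The list closes with a -51.8 kcal/mol reaction energy in electronic energy between the separate, relaxed molecules of the two sides at M06-2X/def2-TZVP//B3LYP-D3(BJ)/def2-SVP in the gas phase.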